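`c1c2sc(c(c2ccc1)NCc1ccccc1)[C:2](=[O:7])[N:6]1[CH2:1][C@H:4]([O:9][C@H:5]([CH2:8]1)[CH3:3])[CH3:10]`

Every bond stays in place across this step, and both of its ends carry the same connections and the same configurations at C4 and C5: `c1c2sc(c(c2ccc1)NCc1ccccc1)[C:2](=[O:7])[N:6]1[CH2:1][C@H:4]([O:9][C@H:5]([CH2:8]1)[CH3:3])[CH3:10]`. The benzothiophene, the benzylamino group and the carbonyl link persist throughout, and the change lies in how the atoms of a single ring fold.

What happens here is a morpholine ring moving out of its chair.

The ring runs C4-C1-N6-C8-C5-O9. Methylene carbons C1 and C8 flank N6, while C4 and C5 flank O9, which lies across the ring from N6. C4 bears the methyl carbon C10, and C5 bears the methyl carbon C3. Outside the ring, N6 is bonded to the carbonyl carbon C2, which carries O7 and joins the thiophene ring at the carbon bonded to sulfur. The neighbouring thiophene carbon holds the nitrogen of the benzylamino group, beside the amide link.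

A neural network potential named OrbMol v2 supplied coordinates and energies.

The drawing leaves several matters open. How do the methyl groups on C4 and C5 stand at the outset? Which form does the ring reach at the end of the step? How does the geometry at N6 change along the path, and how far does the N6-C2 link turn? What energy separates the points of the path in each direction?

In the chair, C10 on C4 is equatorial and C3 on C5 is equatorial. A chair stands at the start and a boat-like form at the end. The total of the bond angles around N6 moves from about 350° through 358° at the saddle point to about 355°. At the saddle point the twist about N6-C2 (zero when flat) comes to about 20°.

Gas-phase electronic energy is meant, measured from the starting minimum, unless said otherwise.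

The passage from the chair to the transition state meets a 7.1 kcal/mol barrier in electronic energy.

The path started from a single initial conformer.

The step ends 4.2 kcal/mol above its start in electronic energy. The boat-like form is held by 2.9 kcal/mol in electronic energy for the reverse step.

The potential approximates ωB97M-V with def2-TZVPD.

Thermal terms give 7.5 kcal/mol as the free energy of activation at 298 K (low modes after Grimme), and in free energy at 298 K, the end minus the start is 4.2 kcal/mol.

The step stops short of the inverted chair, which was not calculated.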